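`FC(F)(F)[C:9]([CH:10]=[C:8]=[O:6])=[O:3].C[C:7](c1cccc(C(F)(F)F)c1)=[O:5]>>C[C@@:7]1(c2cccc(C(F)(F)F)c2)[O:3][C:9](C(F)(F)F)=[CH:10][C:8](=[O:6])[O:5]1`

`C[C:9](=[O:3])[CH:10]=[C:8]=[O:6].C[C:7](c1cccc(C(F)(F)F)c1)=[O:5]>>C[C:9]1=[CH:10][C:8](=[O:6])[O:5][C@:7](C)(c2cccc(C(F)(F)F)c2)[O:3]1`

As drawn, from left to right, either reaction is a [4+2] cycloaddition of an alpha-oxoketene with a carbonyl compound to a 1,3-dioxin-4-one.

The single change between the two structures is the group on C9: a trifluoromethyl group in the trifluoromethyl member, a methyl group in the methyl member. In both members the alpha-oxoketene is an open chain: C9 is a carbonyl carbon, double-bonded to O3 and singly bonded to C10; C10 carries one hydrogen and is double-bonded to C8, and C8 is double-bonded to O6. The partner is one and the same ketone in both members: its carbonyl carbon C7, double-bonded to O5, bears a methyl group and a phenyl ring, and that ring has a trifluoromethyl group in the meta position. Two bonds form, O3-C7 and C8-O5, and no bond breaks. O3-C9 drops to a single bond, C7-O5 drops to a single bond, and C10-C8 drops to a single bond, while C9-C10 rises to a double bond. The changed group sits on C9, an atom that forms neither new bond, and C9 is directly bonded to O3, which gains one. Each product is a six-membered ring with two oxygen atoms. Its ring runs C7, O3, C9, C10, C8, O5 and back to C7. C7 keeps the methyl group and the aryl ring, C8 keeps O6 as a carbonyl oxygen outside the ring, and C9 keeps the changed group.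

Every barrier below is an electronic energy in the gas phase; the zero of both barriers is the separated molecules; which barrier is the lower is said only for gaps over 1.0 kcal/mol; no structure is optimised anew for either level: the geometries are those of B3LYP-D3(BJ)/def2-SVP.

The trifluoromethyl member comes to a barrier of 3.4 kcal/mol at M06-2X/def2-TZVP, the methyl member to one of 5.7 kcal/mol: the trifluoromethyl member has the lower barrier, by 2.3 kcal/mol.

At ωB97M-V/def2-TZVP one finds a barrier of 2.2 kcal/mol for the trifluoromethyl member and of 3.7 kcal/mol for the methyl member: the two lie 1.5 kcal/mol apart, and the trifluoromethyl member has the lower barrier.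

From M06-2X/def2-TZVP to ωB97M-V/def2-TZVP the trifluoromethyl member's barrier moves by -1.2 kcal/mol and the methyl member's by -2.0 kcal/mol; the gap, the methyl member's barrier less the trifluoromethyl member's, goes from +2.3 kcal/mol to +1.5 kcal/mol: a move of 0.8 kcal/mol.

Over 628 counted pairs, made of 377 reactions of this class, the median size of a barrier's move is 1.3 kcal/mol, that of a gap's move 0.3 kcal/mol; 0.6 kcal/mol or less is the move of eight gaps in ten; among the 302 pairs with a called gap at M06-2X/def2-TZVP the order is the same at ωB97M-V/def2-TZVP for 245, the other way round for none and too close to call for 57; this pair is one of those counted.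

As for a further pair of this class, carry the gap over from M06-2X/def2-TZVP to ωB97M-V/def2-TZVP unchanged and allow 0.6 kcal/mol, which covers eight cases of ten; a barrier by itself moves by 1.3 kcal/mol in the median, at least twice as far as a gap (0.3 kcal/mol); what is counted is what the change of level does to a pair's gap, not the error of either level.

Here the gap moves by 0.8 kcal/mol, which is beyond the allowance of 0.6 kcal/mol; and the order stands: the lower barrier is the trifluoromethyl member's at M06-2X/def2-TZVP and at ωB97M-V/def2-TZVP.

How often such an estimate holds was counted on some computed cases of the class; for further cases it may hold less often.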